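Two structures and one arrow, and I look at them as the forecaster did: `CS(=O)(=O)c1ccc(-c2[nH]c([S@@:5]([CH2:1][CH:8]=[CH2:6])=[O:4])cc2-c2ccc(F)cc2)cc1>>c1cc(-c2cc([S:5][O:4][CH2:6][CH:8]=[CH2:1])[nH]c2-c2ccc(cc2)S(=O)(C)=O)ccc1F`. The forecaster reasoned that no charged intermediate would be needed. The forecaster pictured O4 attacking C6 in one concerted event, with the double bond moving over to C8 and C1.

The drawing shows a [2,3]-sigmatropic shift of an allyl sulfoxide.

I stop and read the drawn bonds for myself. C6-O4 forms. C1-S5 breaks. O4 sits on S5 on both sides of the arrow, though S5-O4 drops from a double to a single bond. S5 bears the pyrrole ring on both sides too. In the reactant, C8 carries the double bond to C6. In the product, C8 carries the double bond to C1. The two aryl groups on the pyrrole ring are the same in both structures. I commit to that reading and go back to the forecaster.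

The forecaster argued that well synchronised bond making and breaking should keep the barrier down. The pyrrole ring should stabilise the developing sulfenyl sulfur by conjugation, and that should lower the barrier slightly. The hydrogen on the ring nitrogen might make a weak electrostatic contact with the sulfinyl oxygen in the reactant. Losing that contact should raise the barrier slightly. The forecaster concluded that these two effects should roughly cancel.

Two bonds would then need a guess. The forecaster judged bonds to sulfur long and soft and expected C1-S5 to stretch strongly. The forecaster assumed a fairly synchronous, slightly late transition state and expected C6-O4 to be long there.

Now I need numbers. Energies and structures rest on a neural network potential, OrbMol v2. Counting starts at the path's first minimum, in gas-phase electronic energy, if nothing else is said.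

How high is the climb? I read a barrier of 25.4 kcal/mol. The blind forecast of 21.0 kcal/mol for the barrier lies 4.4 kcal/mol under the calculated value. The path began from a single starting conformer.

And the balance of the step? Next comes a reaction energy of -0.3 kcal/mol between the path's two minima.

Now the bonds. GFN2-xTB yielded the Wiberg bond orders. I take three neighbouring bonds. The computed structure shows S5-O4 with a bond order of 1.57 at the saddle, C8-C1 with a bond order of 1.52 and C6-C8 with a bond order of 1.42. Then the two drawn bonds, with C6-O4 with a bond order of 0.36 and C1-S5 with a bond order of 0.34.

I turn to lengths, and I begin with the breaking bond. The computation returns C1-S5 of length 1.83 Å at the path's reactant end and C1-S5 at 2.44 Å in the transition state. The guess of 2.38 Å for C1-S5 is 0.06 Å shorter than the calculated value.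

One bond remains, the forming one. The computed geometries have a C6-O4 length of 1.43 Å at the path's product end and C6-O4 at 1.99 Å at the transition state. The guess of 2.05 Å for C6-O4 is 0.06 Å longer than the calculated value. The potential mimics ωB97M-V with def2-TZVPD. To match DFT on similar steps, the energy of the saddle point was lowered by three tenths of a kcal/mol. The sign of the gas-phase reaction energy is no guide to solution, where an allylic sulfoxide is as a rule favoured over its sulfenate, though less so with an electron-poor ring on sulfur.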